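`[N-:6]=[N+:3]=[O:9].COC(OC)[CH:4]=[C:1](C)C>>COC(OC)[C@H:4]1[O:9][N:3]=[N:6][C:1]1(C)C`

`[N-:6]=[N+:3]=[O:9].CCO[CH:4]=[C:1](C)C>>CCO[C@H:4]1[O:9][N:3]=[N:6][C:1]1(C)C`

The two reactions shown share their class: either one, taken from left to right as drawn, is a 1,3-dipolar cycloaddition of nitrous oxide to an alkene.

A single group separates the two structures: at C4 the dimethoxymethyl member carries a dimethoxymethyl group, a carbon bearing two methoxy groups and one hydrogen, and the ethoxy member carries an ethoxy group, attached through its oxygen. The left-hand side of each member holds two molecules. One is nitrous oxide, a chain of N6, N3 and O9 with N3 in the centre, drawn with a negative charge on N6 and a positive charge on N3. The other is an alkene with the double bond C4-C1, and C1 bears two methyl groups. The right-hand side of each member holds one molecule, a five-membered ring running O9, N3, N6, C1, C4 and back to O9, with a double bond between N3 and N6 and no formal charges. In both members the right-hand side has two bonds that the left-hand side has not: O9-C4 and N6-C1 form. No bond between two atoms is gone outright; O9-N3 drops to a single bond and C4-C1 drops to a single bond. The varied group stands on C4 on each side, directly on an atom whose bonds change; on the right-hand side that atom is the ring carbon bonded to O9.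

Lower means further towards the negative; at 1.0 kcal/mol or less apart, two reaction energies are too close to call; right-hand side less left-hand side, taken between the separate, relaxed molecules of the two sides: that is either member's reaction energy; structures are not part of the comparison: reactants and products are those of B3LYP-D3(BJ)/def2-SVP, and so are the harmonic frequencies; the four reaction energies are computed at B3LYP-D3(BJ)/def2-SVP for the gas phase; in the free energies the temperature is 298.15 K and each molecule is an ideal gas at 1 atm; a product that is one molecule has less free motion than the two reactants had, and only the free energy counts that loss of entropy.

For the reaction energy in electronic energy the calculation returns -10.9 kcal/mol for the dimethoxymethyl member and -12.9 kcal/mol for the ethoxy member, so that the ethoxy member lies 2.0 kcal/mol lower.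

In free energy the reaction energy of the dimethoxymethyl member is 4.8 kcal/mol and that of the ethoxy member 2.3 kcal/mol: the ethoxy member is lower in reaction energy by 2.5 kcal/mol.

The difference, the ethoxy member's reaction energy less the dimethoxymethyl member's, is itself a reaction energy: that of a formal exchange, the ethoxy member's reaction run forwards and the dimethoxymethyl member's run backwards.

The shifts from electronic energy to free energy are +15.7 kcal/mol (the dimethoxymethyl member) and +15.2 kcal/mol (the ethoxy member): the difference goes from -2.0 kcal/mol to -2.5 kcal/mol, a change of 0.5 kcal/mol.

In this class, where 104 pairs of 119 reactions are counted, signs aside, the median is 14.4 kcal/mol for a reaction energy's shift and 0.5 kcal/mol for a difference's change, and 1.0 kcal/mol bounds the change in eight pairs out of ten; for the 76 pairs that can be ranked in electronic energy, the ranking in free energy is the same in 69, reversed in none and too close to call in 7; this pair was itself counted.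

For a pair of the class that was not counted, the difference in electronic energy is kept as the estimate in free energy, with 1.0 kcal/mol either way covering eight cases out of ten; in 69 of the 76 ranked pairs the lower member stays the same; the 0.5 kcal/mol of a difference compares with 14.4 kcal/mol for a reaction energy on its own: at least double; the 1.0 kcal/mol reflects how the differences scatter, not how accurate the harmonic treatment is.

For this pair the rule is off by 0.5 kcal/mol, a miss within the 1.0 kcal/mol that covers eight pairs in ten; in electronic energy as in free energy, the lower reaction energy belongs to the ethoxy member.

How often such an estimate holds was counted on some computed cases of the class; for further cases it may hold less often.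

On the same geometries ωB97M-V/def2-TZVP gives electronic reaction energies of -16.0 kcal/mol for the dimethoxymethyl member and -18.4 kcal/mol for the ethoxy member. In free energy that makes -3.2 kcal/mol for the ethoxy member, so the sign there depends on the level.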